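Which groups sit on the reacting atoms as drawn? In the step `[CH:4]#[N+:2][NH-:5].O=S(=O)(c1ccc(Cl)cc1)[C:7]#[N:9]>>O=S(=O)(c1ccc(Cl)cc1)[c:7]1[nH:5][n:2][cH:4][n:9]1`, C4 and N5 each carry one hydrogen, C7 carries a sulfonyl group, and N9 is a terminal nitrogen with no substituent.

As drawn, from left to right, this step is a 1,3-dipolar cycloaddition of a nitrile imine to a nitrile.

What is each molecule on the left? The nitrile imine is a chain of three heavy atoms, with a triple bond C4-N2 and a single bond N2-N5; N2 bears a formal plus charge and N5 a formal minus charge. The nitrile is a cyano group, C7 and N9 joined by a triple bond, attached through C7 to the sulfur of the sulfonyl group. That sulfur also holds a benzene ring, and the ring has a chlorine para to the sulfur.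

What is the molecule on the right? It is one neutral molecule with a ring of five atoms, three nitrogens and two carbons. The ring runs C7, N5, N2, C4, N9 and back to C7. N2 and N9 carry no hydrogen, and the formal charges of the chain are gone.

Which bonds are new, and which are gone? Two bonds are new. C4-N9 joins the carbon end of the nitrile imine to the cyano nitrogen, and N5-C7 joins its nitrogen end to the cyano carbon. None of the drawn bonds breaks. C4-N2 and N9-C7, triple on the left, are ring bonds on the right and no longer triple.

The geometries come from B3LYP-D3(BJ)/def2-SVP and stay the same at both levels; the comparison is of electronic energies in the gas phase; a reaction energy is the difference between the separate, relaxed molecules of the two sides. This step's reaction energy is -91.8 kcal/mol at M06-2X/def2-TZVP and -93.5 kcal/mol at ωB97M-V/def2-TZVP; that is a shift of -1.7 kcal/mol. Within the class, over 63 counted steps, the median shift is -2.6 kcal/mol, with eight of ten between -3.4 kcal/mol and -1.9 kcal/mol; this step, one of those counted, lies over that span. For a further step in this class, the class's rule gives its reaction energy at ωB97M-V/def2-TZVP as the one at M06-2X/def2-TZVP less 2.6 kcal/mol, allowing 0.8 kcal/mol (how far the span above reaches from its median); the margin is on the shift between the two levels alone, not on how accurate either level is. This step by the rule: -91.8 kcal/mol less 2.6 kcal/mol comes to -94.4 kcal/mol; the calculation at ωB97M-V/def2-TZVP has -93.5 kcal/mol, 0.9 kcal/mol away, outside the margin.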